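Two bonds have to be made in `[CH2:9]=[N+:3]=[N-:7].C[C:1]#[C:4]CC#N>>C[C:1]1=[C:4](CC#N)[CH2:9][N:3]=[N:7]1`: C9-C4 and N7-C1. Nothing is drawn as breaking outright. C9-N3 drops to a single bond. C4-C1 is drawn triple on the left and double on the right. N3 and N7 stay joined. C1 keeps its methyl group, and C4 keeps the methylene that carries the cyano group. C9 ends up between C4 and N3, and N7 ends up on C1, so the drawn product holds a five-membered ring of C1, C4, C9, N3 and N7. The formal charges on N3 and N7 are gone on the right.

The step drawn here, read from left to right, is a 1,3-dipolar cycloaddition of a diazo compound to an alkyne.

Now I need the path between the two sides. At the saddle point the reacting atoms form a ring of five atoms. I take that saddle point and the minima on both sides as optimised at B3LYP-D3(BJ)/def2-SVP. Every other level I use is a single point on those geometries. Two questions are open for me. How high is the barrier at each level? And how far apart do the levels put it?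

Unless the sentence names something else, read every energy as electronic energy at B3LYP-D3(BJ)/def2-SVP in the gas phase and every barrier as measured from the separated molecules. The calculation gives a 13.4 kcal/mol barrier at B3LYP-D3(BJ)/def2-SVP in the gas phase, in electronic energy, above the separated molecules. I keep those geometries and change the level. On the same geometries I now have a 14.4 kcal/mol barrier at PBE0-D3(BJ)/def2-TZVP//B3LYP-D3(BJ)/def2-SVP in the gas phase, in electronic energy, above the separated molecules. Next comes a 17.2 kcal/mol barrier at ωB97X-D/6-311+G(d,p)//B3LYP-D3(BJ)/def2-SVP in the gas phase, in electronic energy, above the separated molecules.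

Now the product side of the step. I go through the levels in the same order. I begin with a reaction energy of -54.5 kcal/mol at B3LYP-D3(BJ)/def2-SVP in the gas phase, in electronic energy, between the separate, relaxed molecules of the two sides. Then I write down a reaction energy of -60.3 kcal/mol at PBE0-D3(BJ)/def2-TZVP//B3LYP-D3(BJ)/def2-SVP in the gas phase, in electronic energy, between the separate, relaxed molecules of the two sides. The last entry is a reaction energy of -57.9 kcal/mol at ωB97X-D/6-311+G(d,p)//B3LYP-D3(BJ)/def2-SVP in the gas phase, in electronic energy, between the separate, relaxed molecules of the two sides.

I return to the barrier and set each of the other levels against the level of the geometries, again in the same order. In electronic energy in the gas phase, the change from B3LYP-D3(BJ)/def2-SVP to PBE0-D3(BJ)/def2-TZVP//B3LYP-D3(BJ)/def2-SVP moves the barrier, counted from the separated molecules, by 1.0 kcal/mol: the two values count as about the same. One level remains. In electronic energy in the gas phase, the change from B3LYP-D3(BJ)/def2-SVP to ωB97X-D/6-311+G(d,p)//B3LYP-D3(BJ)/def2-SVP raises the barrier, counted from the separated molecules, by 3.8 kcal/mol.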